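`[CH2:7]=[N+:5]=[N-:8].Fc1c(F)c(F)c([C:1]#[CH:2])c(F)c1F>>Fc1c(F)c(F)c([C:1]2=[CH:2][CH2:7][N:5]=[N:8]2)c(F)c1F`

`[CH2:7]=[N+:5]=[N-:8].COC(=O)c1ccc([C:1]#[CH:2])cc1>>COC(=O)c1ccc([C:1]2=[CH:2][CH2:7][N:5]=[N:8]2)cc1`

The two reactions drawn here belong to one class: read from left to right, each is a 1,3-dipolar cycloaddition of a diazo compound to an alkyne.

Both reactions share the same diazomethane and the same kind of triple bond. Diazomethane is a chain of three atoms: the methylene carbon C7, the central nitrogen N5, which carries the formal positive charge, and the terminal nitrogen N8, which carries the formal negative charge. Its partner in each reaction is a terminal alkyne, in which C2 bears a hydrogen and C1 bears an aryl ring. In the pentafluorophenyl member and the 4-(methoxycarbonyl)phenyl member alike, two bonds form, C7-C2 and N8-C1. No bond breaks as drawn: C7-N5 drops to a single bond, and C2-C1 drops to a double bond.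

The one group that differs is the aryl ring on C1, an atom that gains a bond in the reaction. In the pentafluorophenyl member, fluorine occupies all five ring positions that do not carry the alkyne. In the 4-(methoxycarbonyl)phenyl member, a methyl ester group stands para to the alkyne, and the other four positions carry hydrogen. Each product contains a five-membered ring of three carbons and two adjacent nitrogens. In that ring a double bond joins C1 and C2, another joins N5 and N8, and C7 is a methylene carbon between C2 and N5. The aryl ring stays on C1, which is bonded to N8.

At 1.0 kcal/mol or less a gap counts as too close to call; each structure is the one optimised at B3LYP-D3(BJ)/def2-SVP, whatever the level of its energy; both members' barriers are counted from the separated molecules; all barriers here are electronic energies in the gas phase. At B3LYP-D3(BJ)/def2-SVP the barrier is 10.2 kcal/mol for the pentafluorophenyl member and 11.7 kcal/mol for the 4-(methoxycarbonyl)phenyl member; the pentafluorophenyl member's is the lower by 1.5 kcal/mol. At ωB97M-V/def2-TZVP one finds a barrier of 13.9 kcal/mol for the pentafluorophenyl member and of 15.9 kcal/mol for the 4-(methoxycarbonyl)phenyl member; between the two lies a gap of 2.0 kcal/mol, the pentafluorophenyl member being the lower. The barriers move by +3.7 kcal/mol for the pentafluorophenyl member and by +4.2 kcal/mol for the 4-(methoxycarbonyl)phenyl member between B3LYP-D3(BJ)/def2-SVP and ωB97M-V/def2-TZVP: the gap (the 4-(methoxycarbonyl)phenyl member's barrier less the pentafluorophenyl member's) goes from +1.5 kcal/mol to +2.0 kcal/mol and so moves by 0.5 kcal/mol. Across 327 counted pairs of 313 reactions in this class, the median size of a barrier's move is 3.5 kcal/mol, that of a gap's move 0.4 kcal/mol; 1.1 kcal/mol or less is the move of eight gaps in ten; of the 226 pairs whose gap is called at B3LYP-D3(BJ)/def2-SVP, the order at ωB97M-V/def2-TZVP is the same in 209, the reverse in 4 and too close to call in 13; the count takes in this pair too. Should a further pair of this class come up, the gap at ωB97M-V/def2-TZVP is estimated as the gap at B3LYP-D3(BJ)/def2-SVP, plus or minus 1.1 kcal/mol in eight cases of ten; a single barrier is another matter: its median move, 3.5 kcal/mol, is at least twice the gap's, 0.4 kcal/mol; none of these numbers says how accurate either level is. This pair's own move of the gap, 0.5 kcal/mol, lies within the 1.1 kcal/mol that covers eight cases of ten; and the order stands: the lower barrier is the pentafluorophenyl member's at B3LYP-D3(BJ)/def2-SVP and at ωB97M-V/def2-TZVP.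

How often such an estimate holds was counted on some computed cases of the class; for further cases it may hold less often.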